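Which bonds have to be made and broken in `COC(=O)[C:1]1=[C:5](c2ccccc2)[CH2:7][S:3](=O)(=O)[CH2:8]1>>COC(=O)[C:1]([C:5](c1ccccc1)=[CH2:7])=[CH2:8].O=[S:3]=O`?

C7-S3 and C8-S3 have to be broken, and the three carbon-carbon links C7-C5, C1-C8 and C5-C1 have to change their order. The step drawn here, read from left to right, is a cheletropic loss of sulfur dioxide from a 3-sulfolene to a diene.

Take the molecule on the left as it is drawn. It is a five-membered ring of four carbons and one sulfur: going round, C1, C5, C7, S3, C8, and back to C1. S3 carries two oxo oxygens besides its two ring carbons. C7 and C8 are methylene carbons, each with two hydrogens, and each is bonded to S3 on one side and to a carbon of the ring double bond on the other. That double bond lies between C1 and C5. Its two ends bear different groups: C1 carries the methyl ester group, joined through its carbonyl carbon, and C5 carries the phenyl group. C7 is therefore the neighbour of the phenyl-bearing carbon, and C8 the neighbour of the ester-bearing carbon.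

Now the changes. C7-S3 breaks and C8-S3 breaks, so S3 leaves the ring with its two oxygens as sulfur dioxide, the small molecule on the right. C7-C5 rises to a double bond, C1-C8 rises to a double bond, and C5-C1 drops to a single bond. The organic product is an open chain: C7 and C8 are now terminal methylene ends, C5 still bears the phenyl group and C1 the ester group.

Counted from the reactant at its lowest located minimum: electronic energies, gas phase, geometries from B3LYP-D3(BJ)/def2-SVP throughout. The barrier of this step: 21.5 kcal/mol at B3LYP/def2-SVP; 19.9 kcal/mol at B3LYP-D3(BJ)/def2-SVP; the move, -1.6 kcal/mol. In its class, 477 steps computed alike, the same change comes to 0.0 kcal/mol in the median and to between -1.0 kcal/mol and +1.1 kcal/mol in eight of ten: this step lies under the lower end of that span. The class's median move, 0.0 kcal/mol, is small: what counts on a next step of this class computed alike is the allowance: the barrier at B3LYP/def2-SVP with the median added came within 1.1 kcal/mol of the barrier at B3LYP-D3(BJ)/def2-SVP in eight of ten or more of these steps. For this step the sum did not come within the allowance: 21.5 kcal/mol, 1.6 kcal/mol from its barrier at B3LYP-D3(BJ)/def2-SVP. This step's barrier is better taken from ωB97M-V/def2-TZVP, which on the same geometries gives 33.3 kcal/mol.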